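Notes to self on the cycloaddition of `C=CC(=O)C1CC1` with `C1=CC1`, giving `C1=C(C2CC2)O[C@@H]2C[C@@H]2C1`. The labelled reaction is `C1CC1[C:6]([CH:2]=[CH2:5])=[O:4].C1[CH:8]=[CH:1]1>>C1CC1[C:6]1=[CH:2][CH2:5][C@H:8]2C[C@H:1]2[O:4]1`.

Start with what the drawings show. In the ketone, the carbonyl carbon C6 carries three things: the oxygen O4, a cyclopropyl ring, and the vinyl group made of C2 and the terminal methylene C5. The chain O4, C6, C2, C5 is therefore a four-atom unit with alternating double and single bonds, and its two ends are O4 and C5. The other molecule is a three-membered ring whose double bond joins C8 and C1, with one methylene carbon bridging them. Neither C8 nor C1 bears anything but hydrogen.

The bookkeeping: C5-C8 forms and O4-C1 forms. C2-C6 rises to a double bond. C5-C2 drops to a single bond, C6-O4 drops to a single bond, and C8-C1 drops to a single bond. The product is a six-membered oxygen ring fused to the old three-membered ring, with the cyclopropyl group still on C6. At the transition state the reacting atoms form a ring of six atoms, and the path studied is the endo one.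

What would one guess from the structures alone? The forecaster reasoned that the oxygen end is a poor nucleophilic terminus and that the carbon end is the softer, more reactive site. It therefore expected the carbon-carbon bond to change before the carbon-oxygen bond. The forecaster thought that neither partner is strongly polarised, so the path should run in one stage with a single saddle point and no intermediate. The forecaster argued that the small unsaturated ring should give up much energy on becoming saturated, so the step would be strongly exothermic and the saddle point early. For the barrier it expected that same release to help, while the oxygen-containing four-atom unit was thought to be only moderately activated.

Now the calculation. Conventions for everything below: the level is B3LYP-D3(BJ)/def2-SVP in the gas phase and the energies are given in electronic energy, unless something else is named; a barrier is counted from the complex of the two partners. Also, by bond order is meant the Wiberg bond order in the IAO basis.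

The point to look at on the way up is the top of the profile, with an eye on the two new contacts at the ends of the four-atom unit: 37% into the stretch of the path in which the bonds change, the electronic energy at B3LYP-D3(BJ)/def2-SVP in the gas phase stands at 10.6 kcal/mol above the complex of the two partners; C5-C8 is 2.12 Å long (bond order 0.38), O4-C1 is 2.27 Å long (0.21). The climb itself comes out as a barrier in electronic energy above the complex of the two partners at B3LYP-D3(BJ)/def2-SVP in the gas phase that comes to 10.6 kcal/mol. Single points on the same geometries give a barrier in electronic energy above the complex of the two partners at ωB97M-V/def2-TZVP//B3LYP-D3(BJ)/def2-SVP in the gas phase that comes to 15.5 kcal/mol. On the height: the blind forecast of 20.0 kcal/mol for the barrier in electronic energy above the complex of the two partners at B3LYP-D3(BJ)/def2-SVP in the gas phase lies 9.4 kcal/mol over the calculated value.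

The blind forecast that the transition state would be early holds: judged by how far the bond changes have come, the transition state is early.

Next, the far end of the path, where the question is what the same two contacts look like once the six-membered ring is in place: 97% into the stretch of the path in which the bonds change, the electronic energy at B3LYP-D3(BJ)/def2-SVP in the gas phase stands at 34.4 kcal/mol below the complex of the two partners; C5-C8 is 1.55 Å long (bond order 0.97), O4-C1 is 1.57 Å long (0.87).

As for the profile's form, the blind forecast that the path would run in one stage holds: the path has a single stage. That leaves the sequence of the two new bonds, and here the forecast that C5-C8 would change before O4-C1 along the path has the numbers leaning in its favour: they put C5-C8 ahead, though not by enough on every measure for a firm call.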